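Study notes, one ring closure, groups first: `C1[C@@H]2[C@](CCCC2(C)C)(C(Cc2c(O)c(O)c([c:6]c2)OC[CH:7]=[CH2:4])=C(C1)C)C>>[C@@H:7]1([c:6]2c(c(O)c(O)c(CC3=C(CC[C@@H]4[C@]3(C)CCCC4(C)C)C)c2)OC1)[CH2:4]`. In the reactant C6 is a benzene-ring carbon carrying the unpaired electron, and its ring neighbour bears the allyloxy group. C7 is the inner alkene carbon, bonded to the ether methylene, and C4 is the terminal alkene carbon. Two hydroxyl groups sit on the ring ortho and meta to the ether carbon, and the bicyclic unit hangs off a methylene on the far side of the ring.

What has to change: C7-C6 forms and C4-C7 becomes a single bond. In the product the unpaired electron sits on C4. This is a five-membered ring closure by an aryl radical onto an allyl group.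

The forecaster reasoned that a weak alkene pi bond would be traded for a strong carbon-carbon sigma bond. It reasoned that a very unstable aryl radical would give way to a much more stable alkyl radical. The forecaster thought the link through the oxygen would hold C7 close to C6. The forecaster expected frozen rotors in the allyl chain to cost entropy and to add to the free energy barrier. The forecaster inferred an early transition state from the high exothermicity. The forming bond should be long there, though the ring constraint should keep it from being extremely long.

Now the geometry, picture by picture. The reactant alkene has C4-C7 of length 1.32 Å at the start of the path. The transition state shows C7-C6 measuring 2.31 Å in the transition state and C4-C7 measuring 1.34 Å at the saddle. The forecast of 2.30 Å for C7-C6 was 0.01 Å too short. The product has a C7-C6 distance of 1.52 Å at the path's product end and C4-C7 measuring 1.48 Å at the path's end.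

Next question: how high is the climb? Gas-phase free energy (298 K, 1 atm, low modes after Grimme) is meant, counted from the minimum at the start of the path. The neural network potential OrbMol v2 gave the geometries and energies. The calculation arrives at a barrier of 3.4 kcal/mol. On the height, the blind forecast of 6.0 kcal/mol for the barrier ended up 2.6 kcal/mol too high. For the step as a whole there is a reaction energy that comes to -32.7 kcal/mol between the path's two minima. The barrier belongs to one starting conformer. The potential imitates ωB97M-V in def2-TZVPD.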